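Start with the chain as drawn, `CO/[CH:6]=[CH:5]\[CH:2]=[CH:9]/[CH:3]=[CH2:4]`. It is a run of six carbons with three double bonds, and the only substituent is a methoxy group on the end carbon C6. The other end, C4, is a plain methylene carbon. C5, C2, C9 and C3 in between each carry one hydrogen and nothing else. The product is `CO[C@H:6]1[CH2:4][CH:3]=[CH:9][CH:2]=[CH:5]1`, a six-membered ring in which C6 still holds the methoxy group and is now bonded to C4.

So the two chain ends meet and C4-C6 forms. The rest is bookkeeping on the drawn double bonds. C4-C3 drops to a single bond, C9-C2 drops to a single bond, and C5-C6 drops to a single bond. In between, C3-C9 rises to a double bond and C2-C5 rises to a double bond. Three double bonds go in, two come out, and one new single bond closes the ring.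

The geometries of the saddle point and of the minima on both sides were found at B3LYP-D3(BJ)/def2-SVP. The other two levels are single points on those geometries. How high is the climb to the ring closure, and how much does the number move when the level is changed? Before any number, the convention: energies are given in electronic energy at B3LYP-D3(BJ)/def2-SVP in the gas phase, unless something else is named, and a barrier is counted from the reactant at its lowest located minimum.

For the ring closure the calculation gives a 31.7 kcal/mol barrier in electronic energy above the reactant at its lowest located minimum at B3LYP-D3(BJ)/def2-SVP in the gas phase. Next in line, the calculation gives a 32.1 kcal/mol barrier in electronic energy above the reactant at its lowest located minimum at M06-2X/def2-SVP//B3LYP-D3(BJ)/def2-SVP in the gas phase. The third value the calculation gives is a 32.7 kcal/mol barrier in electronic energy above the reactant at its lowest located minimum at ωB97X-D/def2-SVP//B3LYP-D3(BJ)/def2-SVP in the gas phase.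

What does the ring closure return once the product is reached? The calculation gives a reaction energy in electronic energy between the separate, relaxed molecules of the two sides at B3LYP-D3(BJ)/def2-SVP in the gas phase that comes to -12.0 kcal/mol. With the second level the calculation gives a reaction energy in electronic energy between the separate, relaxed molecules of the two sides at M06-2X/def2-SVP//B3LYP-D3(BJ)/def2-SVP in the gas phase that comes to -16.1 kcal/mol. With the third the calculation gives a reaction energy in electronic energy between the separate, relaxed molecules of the two sides at ωB97X-D/def2-SVP//B3LYP-D3(BJ)/def2-SVP in the gas phase that comes to -17.5 kcal/mol.

Now the shifts of the barrier against the geometry's own level, in the same order. According to the calculation, going from B3LYP-D3(BJ)/def2-SVP to M06-2X/def2-SVP//B3LYP-D3(BJ)/def2-SVP, in electronic energy in the gas phase, moves the barrier, counted from the reactant at its lowest located minimum, by 0.4 kcal/mol, which counts as about the same. Likewise, going from B3LYP-D3(BJ)/def2-SVP to ωB97X-D/def2-SVP//B3LYP-D3(BJ)/def2-SVP, in electronic energy in the gas phase, moves the barrier, counted from the reactant at its lowest located minimum, by 1.0 kcal/mol, which counts as about the same.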